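`C[CH:3]=[N+:6]=[N-:2].CN(C)C(=O)[C:5]#[N:7]`

Five atoms, C3, N6, N2, N7 and C5, make up the ring in which the bonds of this step change at the saddle point, and they carry these labels in the reaction as drawn: `C[CH:3]=[N+:6]=[N-:2].CN(C)C(=O)[C:5]#[N:7]>>CN(C)C(=O)[C:5]1=[N:7][N:2]=[N:6][C@@H:3]1C`.

As drawn, from left to right, this step is a 1,3-dipolar cycloaddition of a diazo compound to a nitrile.

The diazo compound `C[CH:3]=[N+:6]=[N-:2]` is an open chain of two carbons and two nitrogens. C3 carries a methyl group and one hydrogen and is drawn with a double bond to N6, which bears the formal positive charge. N2 stands at the end of the chain, doubly bonded to N6, and bears the formal negative charge. The nitrile `CN(C)C(=O)[C:5]#[N:7]` has its triple bond between C5 and N7. N7 is a terminal atom with no substituent, while C5 carries the carbonyl carbon of a dimethylamide group, whose amide nitrogen bears two methyl groups.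

Two bonds form, and each joins one molecule to the other. C3-C5 links the substituted carbon of the diazo compound to the carbon of the nitrile. N2-N7 links the terminal nitrogen of the diazo compound to the nitrogen of the nitrile. C3-N6 drops to a single bond. C5-N7 drops to a double bond. N6-N2 is drawn as a double bond on both sides of the arrow.

The product `C[C@H:3]1[N:6]=[N:2][N:7]=[C:5]1C(=O)N(C)C` holds a new ring of five atoms, in which three nitrogens stand in a row and two carbons close the ring. The formal charges of the diazo compound are absent from it. C3 now bears four different substituents, the methyl group, its hydrogen, N6 and C5, and is drawn as a stereocentre. C5 bears the dimethylamide group on the ring.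

B3LYP-D3(BJ)/def2-SVP for energies, geometries and harmonic frequencies alike, ideal gases at 298.15 K and 1 atm each; in this class two molecules meet at the saddle point, and barriers count from the separated molecules.

From electronic to Gibbs free energy a barrier adds three changes: zero-point energy, thermal enthalpy, and entropy times minus the temperature.

This reaction's barrier: 7.0 kcal/mol in electronic energy, 21.3 kcal/mol in free energy; the correction is +14.3 kcal/mol.

Two molecules become one unit at the saddle point, so free motion turns into vibration: the entropy term alone comes to +13.6 kcal/mol.

47 reactions counted for the class: a median correction of +13.9 kcal/mol, four in five between +12.7 kcal/mol and +14.6 kcal/mol; here it lies inside that range.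

What to try on a further reaction of the class: add 13.9 kcal/mol, allow a margin of 1.2 kcal/mol; at least four cases in five stayed inside that.

Here: 20.9 kcal/mol by the sum, 21.3 kcal/mol by the calculation: 0.4 kcal/mol apart, inside the margin.

How often such an estimate holds was counted on some computed cases of the class; for further cases it may hold less often.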